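The ring of reacting atoms at the saddle point of this step counts five atoms, and you can find them by their labels here: `CC[C:3](C)=[N+:8]=[N-:4].C[CH:5]=[CH2:1]>>CC[C@:3]1(C)[N:8]=[N:4][C@@H:5](C)[CH2:1]1`. Which five are they? C3, N8 and N4 belong to the diazo compound `CCC(C)=[N+]=[N-]`, and C5 and C1 belong to propene, `C=CC`.

Look at the diazo compound. C3 carries a methyl group and an ethyl group and is doubly bonded to N8. N8 stands in the middle of the chain and is drawn with a positive charge; N4 stands at its end and is drawn with a negative charge. Now look at propene. C5 carries the methyl group and one hydrogen, and C1 is the methylene end of the double bond.

What must change to get from these two molecules to `CC[C@@:3]1(C)[CH2:1][C@H:5](C)[N:4]=[N:8]1`? Walk round the product atom by atom. C3 still carries its methyl and ethyl groups, and its other two neighbours are N8 and C1. C1 stands between C3 and C5. C5 carries its methyl group and its hydrogen, and its other two neighbours are C1 and N4. You can now name the new bonds. C3-C1 forms, joining the diazo carbon to the methylene end. N4-C5 forms, joining the terminal nitrogen to the carbon with the methyl group. C3-N8 drops to a single bond. C1-C5 drops to a single bond. The two nitrogens are drawn with a double bond between them on both sides of the arrow, and the product carries no formal charges. C3 and C5 are both stereocentres in the product as drawn.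

How high is the barrier to closing this ring?

No structure was relaxed in a solvent: each number there rests on single points at the gas-phase geometries and is set against the gas phase; energies are electronic, at B3LYP-D3(BJ)/def2-SVP, the barrier counted from the complex of the two partners; 0.5 kcal/mol or less counts as about the same. For these two partners the calculation finds a barrier of 13.7 kcal/mol in the gas phase. In the conductor-like model acetonitrile raises the barrier by 0.3 kcal/mol and toluene raises it by 0.2 kcal/mol: both count as about the same as in the gas phase. In SMD acetonitrile raises the barrier by 0.2 kcal/mol and toluene raises it by 0.1 kcal/mol: both count as about the same as in the gas phase. The conductor-like model and SMD lie within 0.5 kcal/mol of each other in the barrier, for each solvent. The charges are IAO charges. The labelled atoms are, as drawn, the diazo carbon C3, the nitrogens N8 and N4, and the two alkene carbons C5 and C1: at them C3-C1 forms, N4-C5 forms, C3-N8 drops to a single bond and C1-C5 drops to a single bond. At the transition state the labelled atoms bear 0.14 e less charge, signs aside, than at the reactant end of the path. In every 100 steps computed alike whose labelled atoms bear over 0.10 e less charge, signs aside, at the transition state, acetonitrile in the conductor-like model lowers the barrier in 31, raises it in 33 and leaves it about the same in 36: this step belongs to the 36 with about the same barrier; in SMD acetonitrile leaves this step's barrier about the same.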